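Look first at what flanks the turning bond in `Cc1cc(=O)c[c:5](-[c:1]2cc(O)c(O)[cH:3][c:4]2-[c:7]2[c:2](O)cc(/C=C/c3ccc(O)c(O)c3)o[c:6]2=[O:8])o1`, case A, where a benzene ring with hydroxy groups on adjacent carbons meets a six-membered lactone ring at C4-C7. Next to the axis of case A, C3 bears a hydrogen, C1 bears an aryl ring, C6 bears a carbonyl oxygen and C2 bears a hydroxy group. In `O=c1[c:10](=O)[c:15](-[c:11]2[cH:9]ccc[c:13]2-[c:14]2ccc(CNc3cc(C(F)(F)F)cc4c3CCCC4)cc2)[c:12]1[OH:17]`, case B, a benzene ring sits on a four-membered ring at C15-C11, and that four-membered ring holds all the oxygens of the core. Around C15-C11 of case B, C10 bears a carbonyl oxygen, C12 bears a hydroxy group, C9 bears a hydrogen and C13 bears an aryl ring. In `O=[c:21]1on[c:25](-[c:19]2cc(C(F)(F)F)cc(C(F)(F)F)c2)[n:26]1-[c:20]1[c:22]([OH:23])ccc(Cl)[cH:24]1`, case C, a phenol ring with a chlorine hangs from the nitrogen N26 of a five-membered ring that also holds a ring oxygen and a second nitrogen, and the bond in question is N26-C20. Next to the axis of case C, C21 bears a carbonyl oxygen, C25 bears an aryl ring, C24 bears a hydrogen and C22 bears a hydroxy group.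

Each shows a rotation around the bond linking two aromatic rings, by way of the flat form. How do their barriers rank? A neural network potential named OrbMol v2 yielded energies and geometries. Take the motions in turn, each from its start to its finish.

The twist about C4-C7 of case A moves from about 60° through 10° at the top to about 55°, and at the top C1 of case A faces C6 and C3 faces C2. Where C1 of case A passes C6, the nearest approach is C5···O8 at 2.50 Å. The group joined through C5-C1 of case A turns as well. That group is a six-membered ring with a ring oxygen, a carbonyl and a methyl group.

The angle between the two ring planes of case B moves from about 40° through 4° at the top to about 35°. In the flat form of case B C12 lines up with C9, and C10 with C13. Where C12 of case B passes C9, O17···H9 closes to 2.30 Å at the top. C13-C14 of case B turns as well on the way. C14 sits in a benzene ring whose far end carries a methylene and amine link out to a fused ring system.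

The angle between the two ring planes of case C moves from about 50° through 0° at the top to about 50°. In the flat form of case C C25 lines up with C24, and C21 with C22. At the top, where C25 of case C meets C24, C19···H24 is down to 2.15 Å. C25-C19 of case C turns as well on the way, and a turn about C22-O23 of case C comes with the motion. C19 opens a benzene ring with trifluoromethyl groups, and O23 is the oxygen of the hydroxy group on C22.

The potential aims to copy ωB97M-V in def2-TZVPD. Now to the energies. Barriers count from the first minimum, in gas-phase electronic energy. The paths give a 17.8 kcal/mol barrier for case A and a barrier of 3.6 kcal/mol for case B. The search also found a saddle point 12.0 kcal/mol above the start for case C. One starting conformer of each molecule was followed. The end of case A lies at 0.6 kcal/mol against the start, which counts as level, and the step of case B ends 1.9 kcal/mol above its start. Each molecule has a single located transition state here, and others may exist. Case A carries its styryl arm with further hydroxy groups, case B its amine arm, and case C its chlorine and trifluoromethyl groups. The molecules differ in more than the groups next to the axis. The end of case C lies at 0.1 kcal/mol against the start, which counts as level. From the lowest barrier to the highest the order is case B, case C, case A.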